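In `[N-:7]=[N+:4]=[O:2].C[C:3](C)=[CH:6]C(=O)C(F)(F)F>>C[C:3]1(C)[N:7]=[N:4][O:2][C@H:6]1C(=O)C(F)(F)F`, two methyl groups sit on the alkene carbon C3, while the alkene carbon C6 bears one hydrogen and a carbonyl group whose carbon carries a trifluoromethyl group. As drawn, from left to right, this step is a 1,3-dipolar cycloaddition of nitrous oxide to an alkene. Nitrous oxide, `[N-:7]=[N+:4]=[O:2]`, is a chain of three atoms: N7 at one end with a formal negative charge, N4 in the centre with a formal positive charge, and O2 at the other end, with N4 drawn double-bonded to each neighbour. The partner, `C[C:3](C)=[CH:6]C(=O)C(F)(F)F`, holds C6-C3 as its carbon-carbon double bond. Two bonds form, O2-C6 and N7-C3. C6-C3 drops to a single bond, as does O2-N4. The product, `C[C:3]1(C)[N:7]=[N:4][O:2][C@H:6]1C(=O)C(F)(F)F`, has a new five-membered ring with a double bond between N7 and N4; C3 now bears N7 beside its two methyl groups, and C6, drawn as a defined stereocentre, bears O2 beside its hydrogen and the carbonyl group. Counted from the separated molecules: electronic energies, gas phase, geometries from B3LYP-D3(BJ)/def2-SVP throughout. This step's barrier is 28.4 kcal/mol at B3LYP-D3(BJ)/def2-SVP and 33.2 kcal/mol at ωB97M-V/def2-TZVP: it moves by +4.8 kcal/mol. In its class 284 steps are computed alike, median move +5.4 kcal/mol; eight of ten of those steps lie between +4.5 kcal/mol and +6.1 kcal/mol: this step lies inside that span. Take the barrier at B3LYP-D3(BJ)/def2-SVP of a next step computed alike and add the median of its class; the barrier at ωB97M-V/def2-TZVP should lie within 0.9 kcal/mol of that: no fewer than eight of ten counted steps lay within the allowance. If nothing is added, this step's barrier at B3LYP-D3(BJ)/def2-SVP is 4.8 kcal/mol off the one at ωB97M-V/def2-TZVP; after the median is added the sum, 33.8 kcal/mol, stands 0.6 kcal/mol away, within the allowance. This step belongs to the 284 steps counted.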